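`CC(C)C[C@@:9]1(C)[CH:4]=[CH:7][CH2:1]1`

The bonds to be made and broken sit between the labelled atoms C9, C4, C7 and C1 of this reaction: `CC(C)C[C@@:9]1(C)[CH:4]=[CH:7][CH2:1]1>>CC(C)C/[C:9](C)=[CH:4]/[CH:7]=[CH2:1]`. The step drawn here, read from left to right, is an electrocyclic ring opening of a cyclobutene.

Take the starting material first. In `CC(C)C[C@@:9]1(C)[CH:4]=[CH:7][CH2:1]1` the four-membered ring runs C9, C4, C7, C1, and C1 closes back onto C9. C4 and C7 carry one hydrogen each and share the ring double bond. C1 is the ring methylene, with two hydrogens. C9 is a quaternary carbon and, as drawn, a stereocentre: beyond its two ring bonds it holds a methyl group and an isobutyl group. Neither of those groups contains a labelled atom, and both appear unchanged on the right of the arrow.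

Now the bookkeeping. C9-C1 breaks, and that is the one bond lost outright; no new bond between two separate atoms forms. The other three changes are changes of order among the same atoms. C9-C4 rises to a double bond. C7-C1 rises to a double bond. C4-C7 drops to a single bond. No atom is added or lost, and each labelled carbon keeps the hydrogens it started with.

The product, `[CH2:1]=[CH:7]/[CH:4]=[C:9](\C)CC(C)C`, is an open-chain diene with the ring gone and the stereocentre at C9 gone. Its double bonds are C9-C4 and C7-C1, so C1 now ends the chain as a terminal methylene, and C9 bears the methyl and isobutyl groups at the other end, with the isobutyl group drawn trans to C7.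

Both barriers count from the reactant at its lowest located minimum, at B3LYP-D3(BJ)/def2-SVP in the gas phase, with geometries and harmonic frequencies of that level; in this class one molecule passes through the saddle point. Vibrations keep half a quantum each even at absolute zero: the zero-point energy; its change on the way to the saddle point goes into the barrier. The barrier goes from 35.9 kcal/mol in electronic energy to 34.0 kcal/mol with zero-point energy: by -1.9 kcal/mol. In the 208 reactions counted for this class the median correction is -1.8 kcal/mol, four in five from -2.1 kcal/mol to -1.6 kcal/mol. A margin of 0.3 kcal/mol around the electronic barrier less 1.8 kcal/mol took in at least four in five of these reactions: keep it for a further reaction. What the median correction gives here, 34.1 kcal/mol, misses the computed 34.0 kcal/mol by 0.1 kcal/mol: inside the margin.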